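Student: How high is the barrier in `[CH:8](=[CH:9]\C(=O)NC)/c1ccncc1-c1ccc2c(nccc2)c1.[cH:5]1o[cH:6][cH:3][cH:7]1>>c1cc2c(cc1-c1cnccc1[C@H:8]1[C@@H:5]3O[C@@H:6]([CH:3]=[CH:7]3)[C@@H:9]1C(NC)=O)nccc2`, and how long are C8-C5 and C9-C6 in the transition structure?

Tutor: The forecaster pictured the furan as a diene and the alkene of the substrate as its dienophile. The forecaster was given the drawings, the changing bonds, the method and what was asked, and no number. Let us read the drawing with it. C8 carries the pyridine ring and C9 carries the amide group. C8-C5 and C9-C6 form. C9-C8 becomes a single bond, C5-C7 and C3-C6 drop to single bonds, and C7-C3 turns into a double bond. In the product the ring oxygen bridges C5 and C6. This is a Diels-Alder reaction.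

First the height of the barrier, as the forecaster thought it through. The forecaster assumed that the step would cost the furan the stabilisation of its aromatic ring. It judged that the alkene would be only moderately activated. The forecaster reasoned that the amide group would be a weak acceptor because its nitrogen would donate into the carbonyl. The forecaster judged the pyridine ring to be a useful acceptor. It reasoned that the neighbouring ring might twist the pyridine ring partly out of conjugation. A substituent on each alkene carbon should add a further cost. It reasoned that a stacked pair of partners would gain dispersion stabilisation and that the compact transition state would give part of it up. The forecaster concluded that these costs would yield one figure for the barrier.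

Then the two new bonds. The forecaster argued that the two substituents would pull in opposite directions. It reasoned that the amide group would favour attack at C8 and that the pyridine ring would favour attack at C9. The pyridine ring should stabilise charge building up on C8. The forecaster judged the pyridine ring to be the stronger acceptor of the two. It thought that C8 would be the harder carbon to reach, with the large aryl group on it. The forecaster concluded that C9-C6 should be the shorter partial bond and C8-C5 the longer, with a small difference between them.

Now to the calculation. The origin of both energies and geometries is a neural network potential named OrbMol v2. The potential imitates ωB97M-V with def2-TZVPD. Geometries and energies both carry a correction from a small network trained on similar steps at the potential's target DFT level. Gas-phase electronic energy is meant, counted from the complex of the two partners.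

The step has an activation barrier of 25.7 kcal/mol. The blind guess of 26.0 kcal/mol for the barrier proved 0.3 kcal/mol too high. For the step as a whole, the computation finds a -3.8 kcal/mol reaction energy between the minima at either end. The barrier is counted from one arrangement and conformer of the partners, and a lower one may exist.

Next come the bonds. For scale, the computation returns a C8-C5 separation of 1.57 Å at the product end of the path and a C9-C6 distance of 1.57 Å at the product end. Charges and Wiberg bond orders were computed with GFN2-xTB. The alkene bond shows a C9-C8 bond order of 1.40 at the saddle. Around the furan ring there are a C5-C7 bond order of 1.29, a C7-C3 bond order of 1.56 and a C3-C6 bond order of 1.29.

Take C8-C5, which joins the carbon bearing the pyridine ring to the furan. The optimised structure shows a C8-C5 bond order of 0.36 and a C8-C5 distance of 2.11 Å in the transition state. The guess of 2.27 Å for C8-C5 lay 0.16 Å too long.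

The other new bond joins the carbon bearing the amide group to the furan. Here the computed structure shows a C9-C6 bond order of 0.38 and a C9-C6 distance of 2.09 Å in the transition state. The forecast of 2.12 Å for C9-C6 ended up 0.03 Å too long. The carbonyl group on the alkene lies away from the diene (exo), and the other approach is not told here.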